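`COC(=O)[c:3]1[n:10][n:8][cH:11][n:2][n:5]1.CC(C)[C:7]#[CH:4]`

The bonds at issue, C3-C7 and C11-C4, are the two new ones in this reaction: `COC(=O)[c:3]1[n:10][n:8][cH:11][n:2][n:5]1.CC(C)[C:7]#[CH:4]>>COC(=O)[C@@:3]12[N:10]=[N:8][C@@H:11]([N:2]=[N:5]1)[CH:4]=[C:7]2C(C)C`. As drawn, from left to right, this step is a Diels-Alder reaction of an azine with an alkyne. The azine on the left is a tetrazine, a six-membered ring of C3, N10, N8, C11, N2 and N5, with its two carbons opposite each other and its four nitrogens in two adjacent pairs. C3 bears a methyl ester group, attached through the carbonyl carbon, and C11 bears a hydrogen. The alkyne is terminal, with a hydrogen on C4 and an isopropyl group on C7. The new bonds join C3, the ester-bearing carbon, to C7, the isopropyl-bearing carbon, and C11 to C4, the two carbons that bear hydrogen. No bond between two atoms is broken outright; the bonds that are gone on the product side are the ring's delocalised bonds as drawn. C3-N5, C3-N10, N2-C11 and N8-C11 each drops to a single bond. N10-N8 and N5-N2 each rises to a double bond. C7-C4, a triple bond on the left, is a double bond on the right. The product is a single bicyclic molecule with C3 and C11 as bridgeheads, linked by three bridges of two atoms each: N10-N8, N5-N2 and C7-C4. A reaction energy is the difference between the separate, relaxed molecules of the two sides; the two levels differ in how the energy is computed, not in the structures: the geometries are those of B3LYP-D3(BJ)/def2-SVP; the energies are electronic, in the gas phase. From B3LYP/def2-SVP to B3LYP-D3(BJ)/def2-SVP this step's reaction energy goes from -32.7 kcal/mol to -43.5 kcal/mol; that is a shift of -10.8 kcal/mol. For this class (182 counted steps), the median shift is -8.8 kcal/mol, with eight of ten between -11.0 kcal/mol and -6.9 kcal/mol; this step, one of those counted, lies inside that span. Given a further step of the class, take 8.8 kcal/mol off its reaction energy at B3LYP/def2-SVP to estimate the one at B3LYP-D3(BJ)/def2-SVP, with a margin of 2.2 kcal/mol, as far as that span reaches from the median; the margin tells how well the one level can stand in for the other in this class, not how accurate either is. For this step the rule yields -32.7 kcal/mol less 8.8 kcal/mol, that is -41.5 kcal/mol; the value computed at B3LYP-D3(BJ)/def2-SVP is -43.5 kcal/mol, a gap of 2.0 kcal/mol, inside the margin; if the 8.8 kcal/mol is left out, the gap comes to 10.8 kcal/mol.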